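Which bonds have to be made and broken in `CCC[C-:7]([N+:3]#[C:8]C)[CH:5]=[C:9](C)[CH3:6]>>CCC[C:7](/[N:3]=[CH:8]/C)=[CH:5]/[C:9](C)=[CH2:6]`? H6-C8 has to form and H6-C6 has to break. The step drawn here, read from left to right, is a [1,6] shift of hydrogen from a methyl group, cis to the dipole on the far carbon of the vinyl group, to the nitrile carbon of a C-vinyl nitrile ylide, giving a 2-azatriene. What do you see in the ylide, `C[C:8]#[N+:3][C-:7]([CH:5]=[C:9](C)[CH3:6])CCC`? Start at C7: it carries the formal negative charge, a propyl group, N3 and C5. N3 carries the formal positive charge and a triple bond to C8, and C8 bears a methyl group. C5 has one hydrogen and a double bond to C9. C9 bears two methyl groups, and one of them, C6, is the group that gives up H6. What is new in the product, `[CH2:6]=[C:9](C)/[CH:5]=[C:7](CCC)\[N:3]=[CH:8]\C`? C8 holds the former H6, its methyl group and a double bond to nitrogen. C5-C7 rises to a double bond, C6-C9 rises to a double bond, and C9-C5 drops to a single bond. C6 is a methylene end, and the formal charges on C7 and N3 are gone. Gas phase, electronic energies, barriers from the reactant at its lowest located minimum; the geometries come from B3LYP-D3(BJ)/def2-SVP. This step's barrier reads 15.3 kcal/mol at M06-2X/def2-TZVP and 14.6 kcal/mol at ωB97M-V/def2-TZVP, a move by -0.7 kcal/mol. The moves of 166 steps computed alike in its class have the median -1.0 kcal/mol; eight of ten are found in the span from -1.5 kcal/mol to -0.7 kcal/mol: this step lies at the upper edge of that span. The barrier at ωB97M-V/def2-TZVP of a next step computed alike is estimated by its barrier at M06-2X/def2-TZVP with the class's median added, give or take 0.5 kcal/mol: eight of ten or more of the steps counted came within the allowance. Taken as it is, this step's barrier at M06-2X/def2-TZVP misses the one at ωB97M-V/def2-TZVP by 0.7 kcal/mol; after the median is added the sum, 14.3 kcal/mol, stands 0.3 kcal/mol away, within the allowance. This step is itself among the 166 steps counted.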